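Student: What does this step look like along its path, from the two partners to the new molecule, and how high is the climb?

Tutor: Begin with the groups on the reacting atoms as drawn: `O=[C:9](O)[CH3:2].O[N:4]=[CH2:1]>>O=[C:9](O)[N:4](O)[CH2:1][CH3:2]`. In the acid, C9 carries a doubly bonded oxygen, a hydroxyl group and the methyl carbon C2. In the other partner, N4 carries a hydroxyl group and is joined by a double bond to the methylene carbon C1. Comparing the two sides, C2-C1 forms and C9-N4 forms, while C2-C9 breaks and C1-N4 drops to a single bond. The reacting atoms C2, C9, N4 and C1 make a ring of four atoms at the transition state.

Here is what one would expect from the structures alone. The forecaster reasoned that the lone pair on N4 would add to C9 at the outset. It reasoned that this addition would make the methyl group willing to leave C9. The forecaster expected C1 to become electrophilic as N4 took on its new bond. The forecaster expected C2-C9 to change before C2-C1, with the new carbon-carbon bond forming only at the end. That ordering should place the transition state late. The path would then divide into two stages through one saddle, an attack by nitrogen and then a shift of the methyl group. The forecaster argued that a neutral methyl shift through a four-atom arrangement with no base or metal would be very costly.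

Now let us walk the path in the calculation. Unless something else is named, an energy here is an electronic energy at B3LYP-D3(BJ)/def2-SVP in the gas phase, and a barrier is counted from the complex of the two partners. By bond order is meant the Wiberg bond order in the IAO basis, by charge the IAO charge. The atoms to watch at the next point are C9 and N4, with C2 and C1 beside them. 23% into the stretch of the path in which the bonds change, the electronic energy at B3LYP-D3(BJ)/def2-SVP in the gas phase stands at 61.4 kcal/mol above the complex of the two partners; C2-C1 is 2.35 Å long (bond order 0.03), C9-N4 is 1.83 Å long (0.33), C2-C9 is 1.63 Å long (0.91).

Where does the transition state lie? The transition state lies at 51% of the stretch of the path in which the bonds change. The blind forecast that the transition state would be late does not hold: judged by how far the bond changes have come at the transition state, 46% on average (under 40% early, over 60% late), the transition state is central; the per cent of the stretch says where it lies on the way, which is another measure.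

Do the bonds change together or one after the other? The blind forecast that the path would run in two stages does not hold: along the path the bonds change in one stage. On the sequence of the carbon-carbon bonds, the forecast that C2-C9 would change before C2-C1 along the path has the numbers leaning for it: they put C2-C9 ahead, though not by enough on every measure for a firm call.

At the saddle point itself, look at C2, C9 and C1 once more. 51% into the stretch of the path in which the bonds change, the electronic energy at B3LYP-D3(BJ)/def2-SVP in the gas phase stands at 97.8 kcal/mol above the complex of the two partners; C2-C1 is 2.13 Å long (bond order 0.32), C9-N4 is 1.60 Å long (0.69), C2-C9 is 1.90 Å long (0.51). The point at 51% of that stretch is not the path's end: its energy stands 107.5 kcal/mol above the minimum at the product end of the path. The step has a reaction energy in electronic energy between the minima at the two ends of the path at B3LYP-D3(BJ)/def2-SVP in the gas phase that comes to -9.7 kcal/mol.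

How high is the climb to that saddle point? The calculation gives a barrier of 95.6 kcal/mol in electronic energy above the complex of the two partners at ωB97M-V/def2-TZVP//B3LYP-D3(BJ)/def2-SVP in the gas phase. The path itself has a barrier of 97.8 kcal/mol in electronic energy above the complex of the two partners at B3LYP-D3(BJ)/def2-SVP in the gas phase. The blind forecast of 62.0 kcal/mol for the barrier in electronic energy above the complex of the two partners at B3LYP-D3(BJ)/def2-SVP in the gas phase came out 35.8 kcal/mol too low.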